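Start with what sits at the reacting atoms of `CCC/[C:6](C)=[S+:3]/[O-:2].COC(=O)[CH:9]=[CH2:7]>>CCC[C@:6]1(C)[S:3][O:2][C@@H:9](C(=O)OC)[CH2:7]1`. The step drawn here, read from left to right, is a 1,3-dipolar cycloaddition of a sulfine (a thiocarbonyl oxide) to an alkene. Take the sulfine `CCC/[C:6](C)=[S+:3]/[O-:2]`. What does C6 carry? It has a propyl group and a methyl group, it bears no hydrogen, and its double bond runs to S3. S3 bears a formal positive charge and is bonded to O2, which bears a formal negative charge. The three atoms C6, S3 and O2 make a chain, with carbon at one end and oxygen at the other. Now take the alkene `COC(=O)[CH:9]=[CH2:7]`, methyl acrylate. What sits on its double bond? C7 is a methylene end with two hydrogens. C9 bears one hydrogen and the ester group, whose carbonyl carbon is bonded directly to C9 and whose single-bonded oxygen carries a methyl group. Which ends meet? C6-C7 forms, a new carbon-carbon bond, and O2-C9 forms, a new carbon-oxygen bond. C6-S3 drops to a single bond, and C7-C9 drops to a single bond. What is new in the product `CCC[C@:6]1(C)[S:3][O:2][C@@H:9](C(=O)OC)[CH2:7]1`? It has a five-membered ring of C6, S3, O2, C9 and C7, with no formal charge on S3 or O2. C6 now bears the propyl group, the methyl group, S3 and C7. C9 now bears its hydrogen, the ester group, O2 and C7. The ester group stands outside the ring, and C6 and C9 are stereocentres, each drawn with a defined configuration. Both barriers are electronic energies in the gas phase, counted from the separated molecules, on geometries from B3LYP-D3(BJ)/def2-SVP. This step's numbers are for its exo transition state. At M06-2X/def2-TZVP this step's barrier is 21.2 kcal/mol, at ωB97M-V/def2-TZVP 21.2 kcal/mol: a move by 0.0 kcal/mol. Among the 435 steps of its class computed alike the median move is +0.3 kcal/mol; between -0.3 kcal/mol and +0.8 kcal/mol lie eight of ten: this step lies inside that span. A small median move, +0.3 kcal/mol: what counts on a next step of this class computed alike is the allowance, 0.6 kcal/mol around the barrier at M06-2X/def2-TZVP with the median added: it held in eight of ten or more of these steps. This step's own sum, 21.5 kcal/mol, misses its barrier at ωB97M-V/def2-TZVP by 0.3 kcal/mol: within the allowance; with nothing added the two barriers lie 0.0 kcal/mol apart; this step is one of the 435 steps counted.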